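Start at the reactant end of the path, where every bond stands as drawn, and accept nothing that the structures do not show. The step in question is `CCC[N+:5](=[CH2:7])[C-:2](C#N)[C:8](C)=[O:1]>>CCC[N:5]1[CH2:7][O:1][C:8](C)=[C:2]1C#N`. As drawn, from left to right, this step is a ring closure of an acyl azomethine ylide to a 4-oxazoline.

Read the left side atom by atom. N5 carries a propyl group and a formal positive charge, and a double bond joins it to C7, a methylene end. C2 carries a formal negative charge and a cyano group, and single bonds join it to N5 and to C8. C8 bears a methyl group and a double bond to the oxygen O1. Now the right side. The product is drawn with a five-membered ring. Its members are N5, C7, O1, C8 and C2, and both formal charges are gone. C7-O1 is the new bond that closes the ring. The drawing demands more of the neighbours: N5-C7 drops to a single bond, C8-O1 drops to a single bond, and C2-C8 rises to a double bond. That is a claim about two end points. A sceptic wants the way between them in numbers, with the terms of measurement stated.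

Here the level is B3LYP-D3(BJ)/def2-SVP in the gas phase, energies are told in electronic energy and a barrier is measured from the minimum at the reactant end of the path, save where something else is named. The bond orders are of Wiberg's kind, in the IAO basis.

The bond to test is C7-O1, and the atoms to watch are C7 and O1. How far apart are they on the way up, and at what energy? At 24% of the stretch of the path in which the bonds change, the electronic energy at B3LYP-D3(BJ)/def2-SVP in the gas phase is 7.3 kcal/mol above the minimum at the reactant end of the path, with C7-O1 at 2.23 Å (bond order 0.22).

Where, then, is the top of the climb? The transition state is reached at 51% of the stretch of the path in which the bonds change.

How high is that top? The calculation finds an 8.9 kcal/mol barrier above the minimum at the reactant end of the path, in electronic energy at B3LYP-D3(BJ)/def2-SVP in the gas phase, and a second level of theory puts beside it a 7.5 kcal/mol barrier above the minimum at the reactant end of the path, in electronic energy at ωB97M-V/def2-TZVP//B3LYP-D3(BJ)/def2-SVP in the gas phase.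

Does the place on the path say how far the bonds have moved? Judged by how far the bond change has come at the transition state, 39% (under 40% early, over 60% late), the transition state is early; the per cent of the stretch says where it lies on the way, which is another measure. As for the profile, the path runs in one stage.

Back to the new bond, then. By what point has C7-O1 gone half of the way? C7-O1 has made half of its change by 60% of the stretch of the path in which the bonds change.

How long is C7-O1 further on, what bond order does it carry there, and where does the energy stand? At 75% of the stretch of the path in which the bonds change, the electronic energy at B3LYP-D3(BJ)/def2-SVP in the gas phase is 5.9 kcal/mol above the minimum at the reactant end of the path, with C7-O1 at 1.74 Å (bond order 0.65). At 75% of that stretch the path is not yet at its end: the energy there lies 8.1 kcal/mol above the minimum at the product end of the path. The step has a reaction energy that comes to -2.2 kcal/mol between the minima at the two ends of the path, in electronic energy at B3LYP-D3(BJ)/def2-SVP in the gas phase.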